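Let us start with what stands on the board. The reactant is `CO[C:3]([O:2][CH2:1][C:9](C#N)=[CH2:8])=[CH2:6]`. C3 carries a methoxy group, the terminal methylene C6 through a double bond, and the oxygen O2. O2 is joined to the methylene C1, and C1 is joined to C9. C9 bears the cyano group and a double bond to the other terminal methylene, C8. So we have a chain of six atoms, C6, C3, O2, C1, C9, C8, with a double bond at each end and the oxygen in the middle.

The product is `CO[C:3](=[O:2])[CH2:6][CH2:8][C:9](C#N)=[CH2:1]`. Reading one drawing against the other: C6-C8 forms, and O2-C1 breaks. C3-O2 rises to a double bond, which gives the carbonyl of a methyl ester, and C1-C9 rises to a double bond, so that the cyano group again stands on an alkene carbon. C6-C3 drops to a single bond, and C9-C8 drops to a single bond. One bond forms, one breaks, and four change their order, all in the same step. At the saddle point the reacting atoms form a ring of six atoms, and its shape in the optimised structure is a boat.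

Now the questions. How high is the barrier of this step? And how does the number differ when the energy is taken at another level on the same set of optimised structures? Before any energy goes on the board, we fix our convention: barriers are counted from the reactant at its lowest located minimum; unless something else is named they are given in electronic energy, in the gas phase, at B3LYP-D3(BJ)/def2-SVP.

At the geometry's own level, we write down an 18.4 kcal/mol barrier in electronic energy above the reactant at its lowest located minimum at B3LYP-D3(BJ)/def2-SVP in the gas phase. For the way from ketene acetal to ester, the same level yields a reaction energy in electronic energy between the separate, relaxed molecules of the two sides at B3LYP-D3(BJ)/def2-SVP in the gas phase that comes to -37.3 kcal/mol.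

We begin the single points with the level whose name stands closest to the geometry's own. Here we obtain an 18.7 kcal/mol barrier in electronic energy above the reactant at its lowest located minimum at B3LYP/6-31G(d)//B3LYP-D3(BJ)/def2-SVP in the gas phase. Set against our starting number, in electronic energy in the gas phase, the change from B3LYP-D3(BJ)/def2-SVP to B3LYP/6-31G(d)//B3LYP-D3(BJ)/def2-SVP moves the barrier, counted from the reactant at its lowest located minimum, by 0.3 kcal/mol, which counts as about the same.

What does the next name on our list do with this boat? For this saddle point it returns a 23.1 kcal/mol barrier in electronic energy above the reactant at its lowest located minimum at M06-2X/6-311+G(d,p)//B3LYP-D3(BJ)/def2-SVP in the gas phase. As for the shift, in electronic energy in the gas phase, the change from B3LYP-D3(BJ)/def2-SVP to M06-2X/6-311+G(d,p)//B3LYP-D3(BJ)/def2-SVP raises the barrier, counted from the reactant at its lowest located minimum, by 4.7 kcal/mol.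

One level remains on the board. The computed value is a 22.5 kcal/mol barrier in electronic energy above the reactant at its lowest located minimum at ωB97X-D/def2-TZVP//B3LYP-D3(BJ)/def2-SVP in the gas phase. Its reaction energy we note beside it as a reaction energy in electronic energy between the separate, relaxed molecules of the two sides at ωB97X-D/def2-TZVP//B3LYP-D3(BJ)/def2-SVP in the gas phase that comes to -39.9 kcal/mol. And for the barrier's shift, in electronic energy in the gas phase, the change from B3LYP-D3(BJ)/def2-SVP to ωB97X-D/def2-TZVP//B3LYP-D3(BJ)/def2-SVP raises the barrier, counted from the reactant at its lowest located minimum, by 4.1 kcal/mol.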